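Each member is a five-membered ring holding one oxygen, drawn as `CCC[C:6]1=[C:2](F)[C:1](=[O:8])[C:3](=[O:9])[O:10]1` for the propyl member and `Fc1ccc([C:6]2=[C:2](F)[C:1](=[O:8])[C:3](=[O:9])[O:10]2)cc1` for the 4-fluorophenyl member. In both, C6 is bonded to O10 and carries a double bond to C2, C2 bears a fluorine, and C1 and C3 are neighbouring carbonyl carbons, with C3 closing the ring to O10. The one change is the group on C6: a propyl chain in one member, a 4-fluorophenyl ring in the other. The step, as drawn for the propyl member, is `CCC[C:6]1=[C:2](F)[C:1](=[O:8])[C:3](=[O:9])[O:10]1>>CCC[C:6]([C:2](F)=[C:1]=[O:8])=[O:10].[C-:3]#[O+:9]`. Two bonds break, O10-C3 and C3-C1, C3 leaves with O9 as carbon monoxide, and the ring opens to a chain with a ketene running from C2 through C1 to O8. The varied group sits on C6, one atom away from the breaking bond O10-C3, while O10-C6 and C1-C2 rise to double bonds, C3-O9 rises to a triple bond and C2-C6 drops to a single bond.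

The forecaster pictured the aryl ring in a long conjugation running through C6 and C2 into the carbonyl groups of the reactant. The forecaster reasoned that this conjugation would be interrupted in the transition state, and that the forming carbonyl at C6 would give back less than was lost. A propyl chain would have no such conjugation to lose. The forecaster thought the para fluorine would further reduce the ring's help in the transition state. The forecaster concluded that the 4-fluorophenyl member would have the higher barrier of the two, and that the propyl member would lie below it by a stated gap.

What follows is electronic energy at ωB97M-V/def2-TZVP on geometries from B3LYP-D3(BJ)/def2-SVP in the gas phase, with each barrier counted from the reactant at its lowest located minimum, wherever nothing else is named. On the ordering of the two members, the blind forecast that the propyl member would have the lower barrier holds: the barrier in electronic energy above the reactant at its lowest located minimum at ωB97M-V/def2-TZVP//B3LYP-D3(BJ)/def2-SVP in the gas phase for the 4-fluorophenyl member, 33.2 kcal/mol, is higher than that for the propyl member, 31.4 kcal/mol. The blind forecast of 1.5 kcal/mol for the gap by which the propyl member would lie below the other, both barriers taken in electronic energy above the reactant at its lowest located minimum at ωB97M-V/def2-TZVP//B3LYP-D3(BJ)/def2-SVP in the gas phase, came out 0.3 kcal/mol too small, which counts as a hit. For this one change on C6, the barrier in electronic energy above the reactant at its lowest located minimum at ωB97M-V/def2-TZVP//B3LYP-D3(BJ)/def2-SVP in the gas phase of the propyl member lies 1.8 kcal/mol below that of the 4-fluorophenyl member.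

The transition states are the next thing to inspect. O10, bonded to C6, holds one of the breaking bonds, O10-C3, and C3-C1 is the other. By bond order is meant the Wiberg bond order in the IAO basis, at B3LYP-D3(BJ)/def2-SVP. The two members are about the same in the mean share of their change in bond order that the two breaking bonds have made, the share of its change in bond order that O10-C3 has made, the share of its change in bond order that C3-C1 has made and the synchronicity, all at the transition state. As to position along the path, the transition state is late in both members. The step ends at the separate chain product and carbon monoxide, and for these the reaction energy in electronic energy between the separate, relaxed molecules of the two sides at ωB97M-V/def2-TZVP//B3LYP-D3(BJ)/def2-SVP in the gas phase for the 4-fluorophenyl member, 23.2 kcal/mol, is higher than that for the propyl member, 21.7 kcal/mol. For the method that supplied the geometries, the barrier in electronic energy above the reactant at its lowest located minimum at B3LYP-D3(BJ)/def2-SVP in the gas phase for the 4-fluorophenyl member, 35.9 kcal/mol, is higher than that for the propyl member, 32.2 kcal/mol.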